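The question is how high the barrier of this selenium step is, and what that height depends on: the kind of energy and the point from which it is counted. In `C[Se@@:5](=[O:8])[CH2:7]/[CH:9]=[CH:4]/C(F)(F)F>>C[Se:5][O:8][C@H:4](C(F)(F)F)[CH:9]=[CH2:7]`, Se5 carries a methyl group and O8 and is joined to C7, a methylene carbon. C7 stands next to C9, and C9 is double-bonded to C4, which carries the trifluoromethyl group. On the right, O8 is bonded to both C4 and Se5, and C7 has become the terminal carbon of a vinyl group. Read from the two sides, C4-O8 forms and C7-Se5 breaks, while C4-C9 and Se5-O8 drop to single bonds and C9-C7 rises to a double bond. The reacting atoms form a ring of five atoms at the transition state.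

The step drawn here, read from left to right, is a [2,3]-sigmatropic rearrangement of an allylic sulfoxide or selenoxide (the Mislow-Evans type).

The forecaster reasoned that the long and polar selenium-oxygen bond and the weak carbon-selenium bond would make the step easy. The forecaster expected the trifluoromethyl group on C4 to pull density out of the alkene and to raise the barrier somewhat. The forecaster reasoned that exchanging the weak bonds for a strong carbon-oxygen bond and a selenium-oxygen single bond should release energy. The forecaster also expected the loss of the substituted alkene in favour of a terminal vinyl group to cost some of that gain.

For the numbers, unless the sentence names something else, read every energy as electronic energy at ωB97M-V/def2-TZVP on geometries from B3LYP-D3(BJ)/def2-SVP in the gas phase and every barrier as measured from the reactant at its lowest located minimum. The calculation arrives at a barrier of 18.7 kcal/mol above the reactant at its lowest located minimum, in electronic energy at ωB97M-V/def2-TZVP//B3LYP-D3(BJ)/def2-SVP in the gas phase. The blind forecast of 13.0 kcal/mol for the barrier in electronic energy above the reactant at its lowest located minimum at ωB97M-V/def2-TZVP//B3LYP-D3(BJ)/def2-SVP in the gas phase lies 5.7 kcal/mol under the calculated value.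

The zero-point correction brings a barrier of 18.1 kcal/mol above the reactant at its lowest located minimum, in electronic energy with zero-point energy at ωB97M-V/def2-TZVP//B3LYP-D3(BJ)/def2-SVP in the gas phase. The thermal terms then yield a barrier of 17.7 kcal/mol above the reactant at its lowest located minimum, in enthalpy at ωB97M-V/def2-TZVP//B3LYP-D3(BJ)/def2-SVP in the gas phase. The entropy term completes the series with a barrier of 18.9 kcal/mol above the reactant at its lowest located minimum, in free energy (harmonic, 1 atm) at ωB97M-V/def2-TZVP//B3LYP-D3(BJ)/def2-SVP in the gas phase. Treating the low modes differently gives a barrier of 18.6 kcal/mol above the reactant at its lowest located minimum, in free energy (low modes after Grimme, 1 atm) at ωB97M-V/def2-TZVP//B3LYP-D3(BJ)/def2-SVP in the gas phase.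

The standard state of a free energy names the concentration or pressure at which each species is counted. Moved to a concentration scale, the harmonic treatment carries a barrier of 18.9 kcal/mol above the reactant at its lowest located minimum, in free energy (harmonic, 1 M) at ωB97M-V/def2-TZVP//B3LYP-D3(BJ)/def2-SVP in the gas phase. The Grimme treatment on that scale carries a barrier of 18.6 kcal/mol above the reactant at its lowest located minimum, in free energy (low modes after Grimme, 1 M) at ωB97M-V/def2-TZVP//B3LYP-D3(BJ)/def2-SVP in the gas phase.

The count can also begin where the path itself begins, and that zero carries a barrier of 17.8 kcal/mol above the minimum at the reactant end of the path, in electronic energy at ωB97M-V/def2-TZVP//B3LYP-D3(BJ)/def2-SVP in the gas phase.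

The step leads to `C=C[C@H](O[Se]C)C(F)(F)F`. The path closes with a reaction energy that comes to -14.9 kcal/mol between the minima at the two ends of the path, in electronic energy at ωB97M-V/def2-TZVP//B3LYP-D3(BJ)/def2-SVP in the gas phase. The geometry method shows a reaction energy that comes to -18.3 kcal/mol between the minima at the two ends of the path, in electronic energy at B3LYP-D3(BJ)/def2-SVP in the gas phase. The step also has a reaction energy that comes to -14.0 kcal/mol between the reactant and the product, each at its lowest located minimum, in electronic energy at ωB97M-V/def2-TZVP//B3LYP-D3(BJ)/def2-SVP in the gas phase. The blind forecast of -16.0 kcal/mol for the reaction energy in electronic energy between the reactant and the product, each at its lowest located minimum at ωB97M-V/def2-TZVP//B3LYP-D3(BJ)/def2-SVP in the gas phase lies 2.0 kcal/mol under the calculated value and counts as a hit.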